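At the reactant end of the path, before any bond has started to change, there is a single open-chain molecule, `CCOc1ccc(/N=C/C(C)=[N+]=[N-])cc1`. The whole step as drawn is `CCOc1ccc(/[N:7]=[CH:1]/[C:9](C)=[N+:6]=[N-:2])cc1>>CCOc1ccc(-[n:7]2[cH:1][c:9](C)[n:6][n:2]2)cc1`. As drawn, from left to right, this step is a ring closure of an alpha-diazoimine to a 1,2,3-triazole.

What does the reactant carry at its reacting atoms? Read along the chain from the benzene ring. That ring bears an ethoxy group and, para to it, N7. N7 is joined by a double bond to C1, and C1 carries one hydrogen. C1 is joined by a single bond to C9. C9 carries a methyl group and is joined by a double bond to N6, and N6 is joined by a double bond to N2. N6 bears a formal positive charge and N2 a formal negative charge. N2 is bonded to nothing else, and it carries no group.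

Which two atoms have to meet? N7 and N2 stand at the two ends of the chain N7, C1, C9, N6, N2, and no bond joins them in the reactant. C1 is joined to C9 and C9 to N6, so a bond between the two ends closes a ring.

What stands at the other end of the path? The product is `CCOc1ccc(-n2cc(C)nn2)cc1`. It holds a five-membered ring, and it carries no formal charges as drawn.

Which bonds change on the way? N7-N2 forms, and it is the one new bond of the step. No bond breaks. With the ring of the product written in alternating single and double bonds, C1-C9 rises to a double bond, and N7-C1 and C9-N6 each drop to a single bond. N6 and N2 remain bonded to each other inside the ring.

Where do the groups end up? Each stays on its atom. N7 keeps the ethoxyphenyl group and now has N2 and C1 as its ring neighbours. C1 keeps its hydrogen, and C9 keeps its methyl group. N6 and N2 carry no group in the product, and the benzene ring and its ethoxy group stand outside the reacting chain at both ends of the path.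

Energies are electronic, at B3LYP-D3(BJ)/def2-SVP in the gas phase, counted from the minimum at the reactant end of the path; how far a bond has come means the share made of its change in Wiberg bond order between the path's two ends. This step's barrier is 6.6 kcal/mol and its reaction energy -21.7 kcal/mol. The saddle point in numbers: N7-N2 2.30 Å (bond order 0.29).

19%: so far the forming bond has come at the saddle point; over 54 steps of the class, computed alike, the median is 20%, and the middle eight tenths run from 16% to 23%: this step lies inside that span. Cut in two at their median reaction energy, -22.4 kcal/mol, these steps part so: the more downhill half has its saddle points at a median of 19%, the other half at 21%: in this class the bonds have come less far at the saddle points of the more downhill steps; this step is of the less downhill half. From class to class: of the 87 classes computed alike, the third whose median reaction energies are the most downhill (-107.9 kcal/mol to -31.5 kcal/mol) has its classes' saddle points at a median of 27%, the middle third 39%, the third at the uphill end (-9.5 kcal/mol to +39.7 kcal/mol) 51%; this step's class, at -22.4 kcal/mol, is of the middle third; for related steps textbooks know this direction, the more downhill the earlier the saddle point, as the Hammond postulate. In this step's class the bonds have come within 4 points of the class's median in eight of ten or more of the steps: so much to allow for on a next step of the class; less far the more downhill that next step is.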